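`C/[CH:7]=[CH:4]\[O:3][B:1](C)C.C[CH:9]=[O:2]`

Two bonds have to be made, C7-C9 and B1-O2, and one has to be broken, O3-B1: `C/[CH:7]=[CH:4]\[O:3][B:1](C)C.C[CH:9]=[O:2]>>C[C@H:7]([CH:4]=[O:3])[C@@H:9](C)[O:2][B:1](C)C`. The step drawn here, read from left to right, is an aldol addition of a boron enolate to an aldehyde over a ring of six in which boron passes from the enolate's oxygen to the aldehyde's. What do you have on the left? Two separate molecules. In the enolate, B1 carries two methyl groups and is bonded to O3. O3 sits on C4, and C4 is double-bonded to C7; each of these two carbons bears one hydrogen. C7 also bears a methyl group, and as drawn, you find that methyl group and O3 on the same side of the double bond. In the aldehyde, C9 bears a methyl group and one hydrogen and is double-bonded to O2. What becomes of those double bonds? C7-C4 drops to a single bond, C4-O3 rises to a double bond, and O2-C9 drops to a single bond. And on the right? You have one open-chain molecule. C4 and O3 now form an aldehyde group bonded to C7. C7 bears a methyl group, one hydrogen and C9. C9 bears a methyl group, one hydrogen and O2, and O2 is bonded to B1 with its two methyl groups. Where are the stereocentres? You find them at C7 and C9: each carries four different groups, and the drawing gives each a defined configuration. Both levels are run on one set of geometries, from B3LYP-D3(BJ)/def2-SVP; the energies are electronic, in the gas phase; each reaction energy is taken between the separate, relaxed molecules of the two sides. This step's reaction energy reads -25.4 kcal/mol at B3LYP-D3(BJ)/def2-SVP and -20.1 kcal/mol at B3LYP-D3(BJ)/def2-TZVP: a shift of +5.3 kcal/mol. Among the 54 steps counted for this class, the shift has a median of +4.9 kcal/mol, eight of ten from +3.9 kcal/mol to +5.6 kcal/mol; among those counted, this step lies inside that span. As to a further step of the class, the estimate of the reaction energy at B3LYP-D3(BJ)/def2-TZVP is the value at B3LYP-D3(BJ)/def2-SVP plus 4.9 kcal/mol, usually to within 1.0 kcal/mol, as far as that span reaches from the median; what the margin covers is the shift's spread among the counted steps, not the error of either level. Worked on this step, -25.4 kcal/mol plus 4.9 kcal/mol makes -20.5 kcal/mol; at B3LYP-D3(BJ)/def2-TZVP the calculation gives -20.1 kcal/mol, a gap of 0.4 kcal/mol, inside the margin.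

How often such an estimate holds was counted on some computed cases of the class; for further cases it may hold less often.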